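`C/[N:1]=[C:4](\c1ccc(-c2ccccc2)cc1)[N:6]=[N+:5]=[N-:9]`

N1-N9 is the one bond to make, and none has to be broken outright. In the same step N1-C4 and N5-N6 drop to single bonds and C4-N6 rises to a double bond, as the two drawn structures have them. Written out with labels, the whole change is `C/[N:1]=[C:4](\c1ccc(-c2ccccc2)cc1)[N:6]=[N+:5]=[N-:9]>>C[n:1]1[c:4](-c2ccc(-c3ccccc3)cc2)[n:6][n:5][n:9]1`.

Now the molecules, spelled out for my own notes. The reactant `C/[N:1]=[C:4](/[N:6]=[N+:5]=[N-:9])c1ccc(-c2ccccc2)cc1` is an open chain built around one carbon, C4, which carries N1, N6 and a benzene ring. N1 bears the methyl group. The azide group runs N6, N5, N9, with the formal plus charge on N5 and the formal minus charge on N9. N9 is the terminal nitrogen and bears nothing else. The benzene ring on C4 has a second phenyl ring in its para position, so the group on C4 is a biphenyl unit.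

The product `C[n:1]1[n:9][n:5][n:6][c:4]1-c1ccc(-c2ccccc2)cc1` has a five-membered ring of four nitrogens and one carbon. Going round that ring, the atoms run N1, C4, N6, N5, N9 and back to N1. No atom leaves and no hydrogen moves: reactant and product are isomers, and the drawn product carries no formal charges.

Where everything ends up is easy to track. The methyl group stays on N1, now a ring nitrogen, and so stands right at one end of the new bond. The biphenyl unit stays on C4, the only ring carbon, with its para link between the two benzene rings as it was. N6, N5 and N9 end up as three neighbouring ring nitrogens with no substituent on any of them.

32 reactions that we have computed ourselves make up a card of this reaction's class: each, as drawn, an azide-tetrazole ring closure, each with a path that joins its two ends; all of them start from an N-methylbenzimidoyl azide with a group in the para position. At ωB97M-V/def2-TZVP//B3LYP-D3(BJ)/def2-SVP in the gas phase, all energies are electronic; a barrier counts from the minimum at the reactant end of the path. Eight of ten barriers of the card lie between 13.7 kcal/mol and 13.9 kcal/mol; the median is 13.8 kcal/mol. The card's test on itself: each member is left out in turn and given the median of the others; the mean absolute error is 0.1 kcal/mol, and 100% of the estimates lie within two kcal/mol. The card's estimate for this reaction, made without it, comes to 13.8 kcal/mol. Calculated, the barrier is 13.9 kcal/mol. Among the card's barriers this one lies at the upper edge of the span that holds eight of ten. The estimate missed by 0.1 kcal/mol, too low; that is about as large as the card's mean error of 0.1 kcal/mol. At the saddle point, for N1-N9 eight of ten of the card's reactions have 2.19 Å to 2.20 Å, the card estimates 2.20 Å, and the calculation gives 2.20 Å. As judged by how far its bonds have changed, the saddle point is early.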